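Two cyclopropyl groups sit on the reacting atoms of this reaction: `C/[N+:9]([O-:7])=[CH:3]/C1CC1.C1CC1[C:8]#[CH:1]>>C[N:9]1[O:7][CH:1]=[C:8](C2CC2)[C@@H:3]1C1CC1`. On the left, C3 carries one cyclopropyl group and a hydrogen, and a double bond joins it to N9. N9 carries a methyl group and the formal positive charge. Its other neighbour is O7, which carries the formal negative charge. In the second molecule, C8 carries the other cyclopropyl group, and C1, at the far end of the triple bond, carries a hydrogen.

As drawn, from left to right, this step is a 1,3-dipolar cycloaddition of a nitrone to an alkyne. Across the arrow, two bonds form: C3-C8 and O7-C1. The product holds a five-membered ring. Its members are N9, O7, C1, C8 and C3. C3-N9 drops to a single bond. C8-C1, drawn triple on the left, stands double on the right, and C1 keeps its hydrogen. The two cyclopropyl groups end up on neighbouring ring atoms, C3 and C8, and the methyl group stays on N9. Both formal charges are gone from the product as drawn.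

What is open is where the transition state stands on the path, how high it lies, and how far the new bonds have come there. Two conventions are needed for the answers. What follows is electronic energy at B3LYP-D3(BJ)/def2-SVP in the gas phase wherever nothing else is named, with each barrier counted from the complex of the two partners. Charges are IAO charges and bond orders are Wiberg bond orders in the IAO basis.

The atoms to look at are C3 and C8, and O7 and C1. Once 24% of the stretch of the path in which the bonds change lies behind, the electronic energy at B3LYP-D3(BJ)/def2-SVP in the gas phase has come to 16.4 kcal/mol above the complex of the two partners; C3-C8 measures 2.40 Å (bond order 0.16), O7-C1 measures 2.23 Å (0.19).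

Where does the transition state lie? The transition state lies at 40% of the stretch of the path in which the bonds change. Along this profile, the path runs in one stage.

How high does the transition state stand? The calculation gives an 18.8 kcal/mol barrier above the complex of the two partners, in electronic energy at B3LYP-D3(BJ)/def2-SVP in the gas phase. Beside it stands a 21.4 kcal/mol barrier above the complex of the two partners, in electronic energy at ωB97M-V/def2-TZVP//B3LYP-D3(BJ)/def2-SVP in the gas phase.

How far have the two forming bonds come at the transition state? At the transition state the two forming bonds stand, on average, at 32% of their change in bond order; under 40% counts as early and over 60% as late, so it is early; the per cent of the stretch measures something else, the place on the way.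

Where do C3-C8 and O7-C1 stand on the far side of the transition state? Once 98% of the stretch of the path in which the bonds change lies behind, the electronic energy at B3LYP-D3(BJ)/def2-SVP in the gas phase has come to 26.6 kcal/mol below the complex of the two partners; C3-C8 measures 1.59 Å (bond order 0.93), O7-C1 measures 1.44 Å (1.00). The path goes on beyond the point at 98% of that stretch: the energy there is still 12.4 kcal/mol above the minimum at the product end of the path. For the step as drawn, the calculation gives a reaction energy of -39.0 kcal/mol between the minima at the two ends of the path, in electronic energy at B3LYP-D3(BJ)/def2-SVP in the gas phase.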